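Which bonds have to be made and broken in `Fc1cccc(/[CH:6]=[CH:7]/[CH2:4][B:9]2OCCO2)c1>>Fc1cccc([C@H:6]([CH:7]=[CH2:4])[B:9]2OCCO2)c1`, and what barrier does that step have?

B9-C6 has to form and B9-C4 has to break. The step drawn here, read from left to right, is a 1,3-borotropic shift of an allylboron compound.

Let us read the reactant, `Fc1cccc(/[CH:6]=[CH:7]/[CH2:4][B:9]2OCCO2)c1`, from one end to the other. A benzene ring carries a fluorine and, in the meta position to it, a chain of three carbons. C6 is the chain carbon attached to that ring. It bears one hydrogen and is joined to C7 by a double bond, drawn trans. C7 also bears one hydrogen and is joined to C4, a methylene carbon. C4 carries B9, and B9 carries two oxygen atoms besides C4. Those oxygens belong to a boron ester ring. That ring has five members: the boron, both oxygens and two methylene carbons.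

Besides the two bonds to boron, two further bonds change along the chain: C7-C6 drops to a single bond and C4-C7 rises to a double bond. The ester ring keeps its atoms and its bonds, and the fluorinated benzene ring stays as drawn, still attached to C6.

In the product, `[CH2:4]=[CH:7][C@H:6]([B:9]1OCCO1)c1cccc(F)c1`, the new bonds are B9-C6 and the double bond C4-C7. C6 now bears B9, the aryl group, its hydrogen and C7, and it is drawn as a stereocentre of one configuration. C4 is now the methylene end of a terminal vinyl group.

Geometries from B3LYP-D3(BJ)/def2-SVP; on them electronic energies in the gas phase, barriers from the reactant at its lowest located minimum. This step's barrier is 41.9 kcal/mol at B3LYP-D3(BJ)/def2-SVP and 40.4 kcal/mol at ωB97M-V/def2-TZVP: it moves by -1.5 kcal/mol. The class's own record, 49 steps computed alike: a median move of -1.6 kcal/mol, eight of ten from -2.9 kcal/mol to -0.7 kcal/mol: this step lies inside that span. For a next step of this class computed alike: add the class's median to the barrier at B3LYP-D3(BJ)/def2-SVP and allow for 1.3 kcal/mol: in eight of ten or more of these steps the sum lay that near the barrier at ωB97M-V/def2-TZVP. On this step itself 41.9 kcal/mol with the median added gives 40.3 kcal/mol, 0.1 kcal/mol from the 40.4 kcal/mol at ωB97M-V/def2-TZVP: within that allowance; with nothing added the two barriers lie 1.5 kcal/mol apart; this step is one of the 49 steps counted.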